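`CC(=O)N(C)[C@]1(C)C[C@@H:2]2[N:9]=[N:1][C@@:7]1(C)[N:6]=[N:4]2`

I start with what must be made and broken. C7-N6 breaks. N4-C2 breaks. The list of bonds to make between atoms that stand apart is empty. Here is the step as drawn: `CC(=O)N(C)[C@]1(C)C[C@@H:2]2[N:9]=[N:1][C@@:7]1(C)[N:6]=[N:4]2>>CC(=O)N(C)[C@]1(C)C[CH:2]=[N:9][N:1]=[C:7]1C.[N:4]#[N:6]`. As drawn, from left to right, this step is a retro-Diels-Alder loss of dinitrogen from the bicyclic adduct of an azine and an alkene.

Now I read the reactant. C2 and C7 are the bridgeheads. Three bridges of two atoms run between them. One bridge is N9 and N1, joined by a double bond. N9 is bonded to C2, and N1 is bonded to C7. The next bridge is N4 and N6, also joined by a double bond. N4 is bonded to C2, and N6 is bonded to C7. The third bridge is a methylene carbon and a quaternary carbon. Each ring of the drawn reactant has six atoms. C2 bears a hydrogen. C7 bears a methyl group. The quaternary carbon is bonded to C7, and it bears a methyl group and the nitrogen of the amide. That nitrogen carries a methyl group and an acetyl group. The amide group stays as drawn on both sides.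

Now the product side. N6 and N4 leave as dinitrogen, with a triple bond between them. The other product keeps a single ring of six atoms. That ring runs through C2, N9, N1 and C7. In it, C2-N9 rises to a double bond. C7-N1 rises to a double bond. N9-N1 drops to a single bond. C7 keeps its methyl group, and C2 keeps its hydrogen. I commit to that reading and turn to the path.

By bond order is meant the Wiberg bond order in the IAO basis, by charge the IAO charge. Barriers are counted from the minimum at the reactant end of the path; unless something else is named they are given in electronic energy, in the gas phase, at B3LYP-D3(BJ)/def2-SVP. The path has a single stage.

Where do C7-N6 and N4-C2 stand on the climb? At 25% of the stretch of the path in which the bonds change the electronic energy at B3LYP-D3(BJ)/def2-SVP in the gas phase is 8.4 kcal/mol above the minimum at the reactant end of the path, with C7-N6 at 1.82 Å (bond order 0.59), N4-C2 at 1.73 Å (0.65).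

Where does the transition state lie? The transition state lies at 29% of the stretch of the path in which the bonds change.

How far have the bond changes come there? Judged by how far the bond changes have come, the transition state is central.

How high is the barrier? The climb comes out as a barrier of 8.7 kcal/mol in electronic energy above the minimum at the reactant end of the path at B3LYP-D3(BJ)/def2-SVP in the gas phase. Beside it stands a barrier of 11.3 kcal/mol in electronic energy above the minimum at the reactant end of the path at ωB97M-V/def2-TZVP//B3LYP-D3(BJ)/def2-SVP in the gas phase.

Back to C7-N6 and N4-C2: at 100% of the stretch of the path in which the bonds change the electronic energy at B3LYP-D3(BJ)/def2-SVP in the gas phase is 21.3 kcal/mol below the minimum at the reactant end of the path, with C7-N6 at 2.44 Å (bond order 0.05), N4-C2 at 2.50 Å (0.05). At 100% of that stretch the path is not yet at its end: the energy there lies 18.5 kcal/mol above the minimum at the product end of the path. The step has a reaction energy of -39.8 kcal/mol in electronic energy between the minima at the two ends of the path at B3LYP-D3(BJ)/def2-SVP in the gas phase.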